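`[H]/N=[C:8]1\NC(=O)[CH:9]=[C:4]1O`

Take the ring of three atoms at the saddle point, C4, C8 and C9: in it the bonds of this step change, in the reaction `[H]/N=[C:8]1\NC(=O)[CH:9]=[C:4]1O>>[H]/N=[C:8]1\NC(=O)[CH:9]1/[C-:4]=[O+]/[H]`. The class of this step gathers steps that start from one molecule, drawn from a public data set and recomputed at one level, in each of which, as here, a carbon-carbon bond forms, a carbon-carbon bond breaks, a carbon-oxygen single bond becomes a double bond and a carbon-carbon double bond becomes a single bond. Of a structure only the changing bonds, and which of them have an atom in common, decide on membership; 10 non-hydrogen atoms is the largest member's size. What do you start from? You start from a five-membered ring, in which C8 is joined to a ring nitrogen with its hydrogen, that nitrogen to a carbonyl carbon, the carbonyl carbon to C9, C9 to C4, and C4 back to C8. Outside the ring, C8 bears an imine group with a hydrogen on its nitrogen. C9 bears one hydrogen and is double-bonded to C4, and C4 bears a hydroxyl group. Which bonds change? C8-C9 forms, C4-C8 breaks and C4-C9 drops to a single bond. What is new in the product? You now have a four-membered ring of C8, the ring nitrogen, the carbonyl carbon and C9, and C9 bears C4 as a substituent outside the ring. C4 has C9 and the oxygen as its neighbours, with a double bond to that oxygen, a formal negative charge on C4, and a formal positive charge on the oxygen, which bears a hydrogen. Both barriers count from the minimum at the reactant end of the path, at B3LYP-D3(BJ)/def2-SVP in the gas phase, with geometries and harmonic frequencies of that level; in this class one molecule passes through the saddle point. The energy that vibrations keep at absolute zero, the zero-point energy, differs between starting point and saddle point: that difference is added to the electronic barrier. -2.7 kcal/mol: that is the correction of this step, whose barrier is 93.0 kcal/mol in electronic energy and 90.3 kcal/mol with zero-point energy. 65 steps of the class are counted: their median correction is -1.9 kcal/mol, and four of five run from -2.5 kcal/mol to -1.4 kcal/mol; this step's correction lies under that range. For a further step of the class: its electronic barrier less 1.9 kcal/mol, margin 0.6 kcal/mol: enough in at least four of five counted steps. Here: 91.1 kcal/mol with the median correction, 90.3 kcal/mol by the calculation: 0.8 kcal/mol apart, outside the margin.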